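Which groups sit at the reacting atoms? In the azide `CC(C)[N:3]=[N+:9]=[N-:5]`, an isopropyl group is bonded through its central carbon to N3, one end of the chain of three nitrogens N3, N9 and N5. The chain is drawn with a positive charge on the middle atom, N9, and a negative charge on the terminal atom, N5. In the alkyne `C[C:1]#[C:7]Br`, C1 bears a methyl group and C7 bears a bromine atom, and neither alkyne carbon carries a hydrogen.

What is the step as drawn? Its labelled form is `CC(C)[N:3]=[N+:9]=[N-:5].C[C:1]#[C:7]Br>>CC(C)[n:3]1[n:9][n:5][c:7](Br)[c:1]1C`.

The step drawn here, read from left to right, is a 1,3-dipolar cycloaddition of an azide to an alkyne.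

Which end of the azide meets which end of the alkyne? Two bonds form, each joining an end of the nitrogen chain to an alkyne carbon. N3-C1 forms between the nitrogen bearing the isopropyl group and the carbon bearing the methyl group. N5-C7 forms between the terminal nitrogen and the carbon bearing the bromine atom. No bond breaks in the drawn step.

What becomes of the alkyne's triple bond? C1-C7 is drawn as a triple bond in the alkyne and stands as a bond of the new ring in the product.

What is new in the product `C[c:1]1[c:7](Br)[n:5][n:9][n:3]1C(C)C`? A five-membered ring of three nitrogens and two carbons has closed, with N3 still bearing the isopropyl group and now bonded to C1.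

Counted from the separated molecules: electronic energies, gas phase, geometries from B3LYP-D3(BJ)/def2-SVP throughout. 16.0 kcal/mol at B3LYP-D3(BJ)/def2-SVP, 19.4 kcal/mol at B3LYP-D3(BJ)/def2-TZVP: this step's barrier moves by +3.4 kcal/mol between the two. The 131 steps of its class computed alike show +3.6 kcal/mol in the median for that change, eight of ten between +3.0 kcal/mol and +4.9 kcal/mol: this step lies inside that span. In eight of ten or more of these steps the class's median, added to the barrier at B3LYP-D3(BJ)/def2-SVP, gave the barrier at B3LYP-D3(BJ)/def2-TZVP to within 1.3 kcal/mol: on a next step of the class computed alike allow for that much. For this step too the sum came within the allowance: 19.6 kcal/mol, 0.2 kcal/mol from its barrier at B3LYP-D3(BJ)/def2-TZVP; without the median added the miss is 3.4 kcal/mol; this step is itself among the 131 steps counted.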